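`C[C:5]#[N+:1][C-:8](F)[CH:3]=[CH2:4]>>C[C:5]1=[N:1][C:8](F)=[CH:3][CH2:4]1`

`COc1ccc([C-:8]([CH:3]=[CH2:4])[N+:1]#[C:5]C)cc1>>COc1ccc([C:8]2=[CH:3][CH2:4][C:5](C)=[N:1]2)cc1`

The pair shown is made of two reactions of a single class: each time, from left to right as drawn, a 1,5-electrocyclisation of a C-vinyl nitrile ylide.

The single change between the two reactions is the group on C8: the fluoro member has a fluorine atom there, the 4-methoxyphenyl member a benzene ring that carries a methoxy group opposite its link to C8. On the left-hand side of each reaction stands an open chain. C5, with its methyl group, is joined by a triple bond to N1, which bears a positive charge; N1 is joined to C8, which bears a negative charge; C8 also holds the vinyl unit of C3 and C4. On the right-hand side stands a neutral five-membered ring of C5, N1, C8, C3 and C4. The right-hand side has one bond that the left-hand side lacks: C5-C4, which closes the ring. No link between two atoms is gone. C3-C4 drops to a single bond, C8-C3 rises to a double bond, and C5-N1, triple on the left, is double on the right. On both sides the changed group stands directly on C8, an atom whose bonds change, with one atom between C8 and each end of the new bond. The methoxy group of the 4-methoxyphenyl member lies further off, across the benzene ring.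

Right-hand side less left-hand side, taken between the reactant and the product, each at its lowest located minimum: that is either member's reaction energy; two reaction energies within 1.0 kcal/mol of each other are too close to call; otherwise the more negative one is named as the lower; structures are not part of the comparison: reactants and products are those optimised at B3LYP-D3(BJ)/def2-SVP for both levels; neither the kind of energy nor the medium changes: each number is an electronic reaction energy in the gas phase.

At B3LYP/def2-SVP the fluoro member shows a reaction energy of -43.5 kcal/mol, the 4-methoxyphenyl member one of -43.3 kcal/mol; with a difference of 0.2 kcal/mol no lower member is named.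

The fluoro member has a reaction energy of -45.0 kcal/mol at B3LYP-D3(BJ)/def2-SVP, the 4-methoxyphenyl member one of -43.7 kcal/mol; the fluoro member's reaction energy is the lower of the two, by 1.3 kcal/mol.

On paper, the 4-methoxyphenyl member's reaction forwards and the fluoro member's backwards add up to an exchange, whose energy is the 4-methoxyphenyl member's reaction energy less the fluoro member's.

From B3LYP/def2-SVP to B3LYP-D3(BJ)/def2-SVP, -1.5 kcal/mol is the shift of the fluoro member's reaction energy and -0.4 kcal/mol that of the 4-methoxyphenyl member's; the difference between the two changes by 1.1 kcal/mol, from +0.2 kcal/mol to +1.3 kcal/mol.

From 108 reactions of this class 121 pairs were formed and counted: a reaction energy shifts by 0.9 kcal/mol in the median, a difference by 0.5 kcal/mol (sizes only); eight in ten differences change by 0.9 kcal/mol at most; a lower member is named at B3LYP/def2-SVP in 87 pairs; at B3LYP-D3(BJ)/def2-SVP that member stays lower in 78, gives way in none, and the call is too close in 9; this pair is one of the pairs counted for the class.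

In the case of one more pair from this class, take the difference at B3LYP-D3(BJ)/def2-SVP to be its value at B3LYP/def2-SVP: within 0.9 kcal/mol of that value eight times out of ten; in 78 of the 87 ranked pairs the lower member stays the same; for a single reaction energy the median shift is 0.9 kcal/mol: above a difference's 0.5 kcal/mol, yet under twice that; the accuracy of either level is not what these counts test.

This pair's own difference changes by 1.1 kcal/mol between the two settings, outside the rule's 0.9 kcal/mol; the call is too close at B3LYP/def2-SVP; at B3LYP-D3(BJ)/def2-SVP the lower reaction energy belongs to the fluoro member.

How often such an estimate holds was counted on some computed cases of the class; for further cases it may hold less often.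

B3LYP-D3(BJ)/def2-SVP puts the reaction energies too high: on the same geometries ωB97M-V/def2-TZVP gives -53.9 kcal/mol for the fluoro member and -52.6 kcal/mol for the 4-methoxyphenyl member.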